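`[O:4]=[CH2:6].C[NH:2]/[C:3](N)=[N:5]\N`

I start with the bonds. C6-H2 forms. N5-O4 forms. N2-H2 breaks. That is the list I have to carry through.

Now the molecules. One partner is formaldehyde, `[O:4]=[CH2:6]`. The other is `C[NH:2]/[C:3](N)=[N:5]\N`. The product is `C/[N:2]=[C:3](\N)[N:5](N)[O:4][CH3:6]`. I read the labels slowly. N2 bears a methyl group and H2. N2 is joined to C3. C3 carries an amino group and is doubly bonded to N5. N5 carries an amino group of its own. In formaldehyde, O4 is doubly bonded to C6.

What does the product ask for? H2 ends on C6, so the methylene end turns into a methyl group. O4 ends on N5, so a methoxy group sits on that nitrogen. C3-N2 rises to a double bond. N5-C3 drops to a single bond. C6-O4 drops to a single bond. I trace the reacting atoms round: H2, N2, C3, N5, O4, C6, and back to H2. At the transition state the reacting atoms form a ring of six atoms.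

My questions are these. Where on the path does the transition state lie? Does the hydrogen move while the nitrogen-oxygen bond closes, or do these events come one after the other? How high is the climb?

I need conventions. For the energies, the level is B3LYP-D3(BJ)/def2-SVP in the gas phase and the energies are given in electronic energy, unless something else is named; a barrier is counted from the complex of the two partners. For the bonds, the bond orders are of Wiberg's kind, in the IAO basis.

I take the question of sequence. In the calculation, along the path N2-H2 and C6-H2 change together. That pairs the two bonds to the hydrogen. The nitrogen-oxygen bond is still open, and here along the path N2-H2 changes before N5-O4.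

Next, the place of the top. The computed path says that the transition state comes at 19% of the stretch of the path in which the bonds change. The height there is a barrier of 48.8 kcal/mol in electronic energy above the complex of the two partners at B3LYP-D3(BJ)/def2-SVP in the gas phase. On the same geometry, the second level gives a barrier of 60.9 kcal/mol in electronic energy above the complex of the two partners at ωB97M-V/def2-TZVP//B3LYP-D3(BJ)/def2-SVP in the gas phase.

Now I walk the path. I stop a little beyond the top. I want to see where H2 stands between N2 and C6, and how wide the gap between N5 and O4 is. In the optimised path, 25% into the stretch of the path in which the bonds change, the electronic energy at B3LYP-D3(BJ)/def2-SVP in the gas phase stands at 47.8 kcal/mol above the complex of the two partners; C6-H2 is 1.16 Å long (bond order 0.73), N5-O4 is 2.23 Å long (0.31), N2-H2 is 1.68 Å long (0.16).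

What is left to look at? The gap between N5 and O4, above all. I also want the energy at the end of the stretch, counted from the same complex. I go straight to the product end and look at the three bonds once again. There, 100% into that stretch the energy stands at 32.7 kcal/mol; C6-H2 is 1.11 Å long (bond order 0.93), N5-O4 is 1.58 Å long (0.78), N2-H2 is 2.31 Å long (0.02).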